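The bonds to watch in `C[C:1](C)=[N+:4]([O-])[O-].COC(C[CH:7]=[O:8])OC>>COC(C[C@@H:7]([C:1](C)(C)[N+:4](=O)[O-])[O-:8])OC` are C1-C7, C1-N4 and C7-O8. C1-C7 forms. C1-N4 drops to a single bond, and one N4-O bond rises to a double bond. C7-O8 drops to a single bond. As drawn, from left to right, this step is an addition of a nitronate to an aldehyde, the carbon-carbon step of the Henry reaction.

Reading the drawing as a synthetic chemist, I see C1 carrying two methyl groups and joined to N4, which holds two oxygens. C7 is the aldehyde carbon and bears O8; one methylene along sits a carbon with two methoxy groups, and those stay as drawn on both sides. Two molecules go in and one comes out, `COC(C[C@H:7]([O-:8])[C:1](C)(C)[N+:4](=O)[O-])OC`, with a negative charge drawn on O8.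

A barrier is the number I want for this step, and it needs pinning down. How high is the saddle point? From which starting point is that height counted? What becomes of the number as one kind of energy gives way to the next, and what does the standard state do to it?

The setting, unless another is named: electronic energy, ωB97M-V/def2-TZVP//B3LYP-D3(BJ)/ma-def2-SVP (with p functions on hydrogen), a conductor-like polarizable continuum model of dimethyl sulfoxide, with a barrier measured from the separated molecules; the geometries were optimised in that medium too. In the calculation, the saddle point stands at a 1.1 kcal/mol barrier at ωB97M-V/def2-TZVP//B3LYP-D3(BJ)/ma-def2-SVP (with p functions on hydrogen) in a conductor-like polarizable continuum model of dimethyl sulfoxide, in electronic energy, above the separated molecules. The two partners can also sit together as a complex, and that gives a second place to start: from there the step shows an 8.1 kcal/mol barrier at ωB97M-V/def2-TZVP//B3LYP-D3(BJ)/ma-def2-SVP (with p functions on hydrogen) in a conductor-like polarizable continuum model of dimethyl sulfoxide, in electronic energy, above the complex of the two partners. Both figures belong to one saddle point.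

Now the kinds of energy, one at a time. Putting in the zero-point vibrations gives a 3.0 kcal/mol barrier at ωB97M-V/def2-TZVP//B3LYP-D3(BJ)/ma-def2-SVP (with p functions on hydrogen) in a conductor-like polarizable continuum model of dimethyl sulfoxide, in electronic energy with zero-point energy, above the separated molecules. The enthalpy of activation is the difference in enthalpy between the saddle point and the starting molecules. For this step that figure is a 2.3 kcal/mol barrier at ωB97M-V/def2-TZVP//B3LYP-D3(BJ)/ma-def2-SVP (with p functions on hydrogen) in a conductor-like polarizable continuum model of dimethyl sulfoxide, in enthalpy, above the separated molecules. Free energy comes next, with a 15.9 kcal/mol barrier at ωB97M-V/def2-TZVP//B3LYP-D3(BJ)/ma-def2-SVP (with p functions on hydrogen) in a conductor-like polarizable continuum model of dimethyl sulfoxide, in free energy (harmonic, 1 atm), above the separated molecules. Changing how the low modes are treated gives a 16.7 kcal/mol barrier at ωB97M-V/def2-TZVP//B3LYP-D3(BJ)/ma-def2-SVP (with p functions on hydrogen) in a conductor-like polarizable continuum model of dimethyl sulfoxide, in free energy (low modes after Grimme, 1 atm), above the separated molecules. The standard state is the last thing to change, and the computed figure becomes a 14.0 kcal/mol barrier at ωB97M-V/def2-TZVP//B3LYP-D3(BJ)/ma-def2-SVP (with p functions on hydrogen) in a conductor-like polarizable continuum model of dimethyl sulfoxide, in free energy (harmonic, 1 M), above the separated molecules. With the low modes after Grimme, the same change gives a 14.8 kcal/mol barrier at ωB97M-V/def2-TZVP//B3LYP-D3(BJ)/ma-def2-SVP (with p functions on hydrogen) in a conductor-like polarizable continuum model of dimethyl sulfoxide, in free energy (low modes after Grimme, 1 M), above the separated molecules.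

Where does the step lead? The step has a 2.5 kcal/mol reaction energy at ωB97M-V/def2-TZVP//B3LYP-D3(BJ)/ma-def2-SVP (with p functions on hydrogen) in a conductor-like polarizable continuum model of dimethyl sulfoxide, in electronic energy, between the minima at the two ends of the path. The path shows a 5.8 kcal/mol reaction energy at B3LYP-D3(BJ)/ma-def2-SVP (with p functions on hydrogen) in a conductor-like polarizable continuum model of dimethyl sulfoxide, in electronic energy, between the minima at the two ends of the path.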